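Which bonds have to break in `CC[C@:4]1(C(=O)N(C)C)[CH2:8][C:9](=O)[O:5]1>>CC[C:4](C(=O)N(C)C)=[CH2:8].O=[C:9]=[O:5]`, which bonds take on double-bond character, and what sits at the reacting atoms?

The step drawn here, read from left to right, is a loss of carbon dioxide from a beta-lactone ([2+2] cycloreversion to an alkene).

C8-C9 and C4-O5 are the two bonds that have to break, and every bond of the product side joins atoms already bonded in the reactant. C8-C4 rises to a double bond, and O5-C9 rises to a double bond.

The reactant `CC[C@:4]1(C(=O)N(C)C)[CH2:8][C:9](=O)[O:5]1` is a four-membered ring of C4, C8, C9 and O5. C9 is the carbonyl carbon of the ring: it bears a doubly bonded oxygen outside the ring, and its single bonds go to O5 and C8. C8 is a methylene carbon with two hydrogens. C4 bears an ethyl group and a dimethylamide group, attached through the amide carbonyl carbon, and it is the one stereocentre drawn in the reactant.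

The product side holds two separate molecules. The first, `[CH2:8]=[C:4](CC)C(=O)N(C)C`, is an alkene with an amide group: C8 is its methylene end, and C4 is its other alkene carbon, drawn with no stereocentre. The second, `O=[C:9]=[O:5]`, is carbon dioxide, built from C9, O5 and the carbonyl oxygen of the ring.

The comparison is of electronic energies in the gas phase; each reaction energy is taken between the separate, relaxed molecules of the two sides; both levels are run on one set of geometries, from B3LYP-D3(BJ)/def2-SVP. At B3LYP/def2-SVP this step's reaction energy is -11.1 kcal/mol; at B3LYP-D3(BJ)/def2-SVP it is -6.8 kcal/mol; that is a shift of +4.3 kcal/mol. Within the class, over 172 counted steps, the median shift is +4.2 kcal/mol and eight of ten fall between +3.4 kcal/mol and +4.8 kcal/mol; this step, one of those counted, lies inside that span. As to a further step of the class, the reaction energy at B3LYP-D3(BJ)/def2-SVP is estimated as the one at B3LYP/def2-SVP plus 4.2 kcal/mol, with a margin of 0.8 kcal/mol, as far as that span reaches from the median; the margin is on the shift between the two levels alone, not on how accurate either level is. Applied to this step, the rule turns -11.1 kcal/mol into -6.9 kcal/mol (plus 4.2 kcal/mol); the value computed at B3LYP-D3(BJ)/def2-SVP is -6.8 kcal/mol, a gap of 0.1 kcal/mol, inside the margin.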